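I start with the drawing, and I take one member as my model: `N#CC[N:1]=[N+:2]=[N-:6].C=CC(=O)[CH:8]=[CH2:3]>>C=CC(=O)[C@@H:8]1[N:6]=[N:2][N:1](CC#N)[CH2:3]1`. On the left stands an azide, its chain running N1, N2, N6. N1 carries the group, here cyanomethyl. N6 is the free end of the chain and carries nothing. The partner is `C=CC(=O)[CH:8]=[CH2:3]`, a ketone with a vinyl arm on each side of the carbonyl group. One arm reacts. Its inner carbon, C8, sits directly on the carbonyl group. Its outer carbon, C3, is a methylene end with no group on it.

What has to happen? Two bonds form, N1-C3 and N6-C8. N1 goes to the methylene end. N6 goes to the carbon that bears the carbonyl group. The reacting atoms N1, N2, N6, C8 and C3 form a ring of five atoms at the transition state. C3-C8 drops to a single bond. N1-N2 drops to a single bond too. The second vinyl arm of the ketone stays as drawn. All seven members share this change, and all seven use this ketone.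

What differs? One thing: the group on N1. It sits directly on a reacting atom, and it lies across the ring from C8, the carbon with the carbonyl group. I sort the azides by the atom that touches N1.

Four of them put N1 on a methylene carbon. In `CC[N:1]=[N+:2]=[N-:6]`, the ethyl member, that carbon bears a methyl group. In `C=CC[N:1]=[N+:2]=[N-:6]`, the allyl member, it bears a vinyl group. In `COC[N:1]=[N+:2]=[N-:6]`, the methoxymethyl member, it bears an oxygen. In the cyanomethyl member it bears a cyano group. A fifth azide, `CC(C)[N:1]=[N+:2]=[N-:6]`, the isopropyl member, has N1 on a carbon with two methyl groups. The last two put N1 on an unsaturated carbon: `C=CN=[N+]=[N-]`, the vinyl member, on one end of a double bond, and `[N-]=[N+]=Nc1c(F)c(F)c(F)c(F)c1F`, the pentafluorophenyl member, on a ring carbon, with a fluorine atom on each of the other five ring carbons.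

That leaves three questions. How high is the climb for each group? Which other quantity changes along with that climb? Do the two forming distances answer to the group in the same way?

I need energies now. The level is ωB97M-V/def2-TZVP//B3LYP-D3(BJ)/def2-SVP in the gas phase, the energies are given in electronic energy and a barrier is counted from the separated molecules, unless something else is named. I begin with the two unsaturated groups. The highest barrier in electronic energy above the separated molecules at ωB97M-V/def2-TZVP//B3LYP-D3(BJ)/def2-SVP in the gas phase in the series is 15.5 kcal/mol, for the vinyl member. Now the pentafluorophenyl group beside the isopropyl group. The barrier in electronic energy above the separated molecules at ωB97M-V/def2-TZVP//B3LYP-D3(BJ)/def2-SVP in the gas phase for the isopropyl member, 12.0 kcal/mol, is lower than that for the pentafluorophenyl member, 13.4 kcal/mol. Then I turn to the groups on a methylene carbon, two at a time. The barrier in electronic energy above the separated molecules at ωB97M-V/def2-TZVP//B3LYP-D3(BJ)/def2-SVP in the gas phase for the allyl member, 12.7 kcal/mol, and that for the ethyl member, 11.9 kcal/mol, are about the same. The remaining pair carries the two groups with a heteroatom. The barrier in electronic energy above the separated molecules at ωB97M-V/def2-TZVP//B3LYP-D3(BJ)/def2-SVP in the gas phase for the cyanomethyl member, 13.6 kcal/mol, and that for the methoxymethyl member, 12.7 kcal/mol, are about the same. The seven members span a range of 3.6 kcal/mol between the lowest and the highest value of the barrier in electronic energy above the separated molecules at ωB97M-V/def2-TZVP//B3LYP-D3(BJ)/def2-SVP in the gas phase in the series.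

Next I look at the two ends of the whole reaction, the azide with the ketone on one side and the ring on the other. In the calculation the ethyl group comes with a reaction energy of -30.7 kcal/mol in electronic energy between the separate, relaxed molecules of the two sides at ωB97M-V/def2-TZVP//B3LYP-D3(BJ)/def2-SVP in the gas phase for the ethyl member. The allyl group brings a reaction energy of -31.0 kcal/mol in electronic energy between the separate, relaxed molecules of the two sides at ωB97M-V/def2-TZVP//B3LYP-D3(BJ)/def2-SVP in the gas phase for the allyl member. The methoxymethyl group stands at a reaction energy of -31.9 kcal/mol in electronic energy between the separate, relaxed molecules of the two sides at ωB97M-V/def2-TZVP//B3LYP-D3(BJ)/def2-SVP in the gas phase for the methoxymethyl member. For the cyanomethyl group I find a reaction energy of -33.1 kcal/mol in electronic energy between the separate, relaxed molecules of the two sides at ωB97M-V/def2-TZVP//B3LYP-D3(BJ)/def2-SVP in the gas phase for the cyanomethyl member. The isopropyl group has a reaction energy of -29.9 kcal/mol in electronic energy between the separate, relaxed molecules of the two sides at ωB97M-V/def2-TZVP//B3LYP-D3(BJ)/def2-SVP in the gas phase for the isopropyl member. The vinyl group has a reaction energy of -33.0 kcal/mol in electronic energy between the separate, relaxed molecules of the two sides at ωB97M-V/def2-TZVP//B3LYP-D3(BJ)/def2-SVP in the gas phase for the vinyl member. The pentafluorophenyl group has a reaction energy of -29.8 kcal/mol in electronic energy between the separate, relaxed molecules of the two sides at ωB97M-V/def2-TZVP//B3LYP-D3(BJ)/def2-SVP in the gas phase for the pentafluorophenyl member.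

Does the reaction energy go along with the barrier here?

Among the seven members, in every pair that differs in both, the lower barrier in electronic energy above the separated molecules at ωB97M-V/def2-TZVP//B3LYP-D3(BJ)/def2-SVP in the gas phase goes with the higher reaction energy between the separate, relaxed molecules of the two sides; in three further pairs the barrier differs though the reaction energy does not.

Now I go to the transition state itself. I fix my terms for it: by bond order is meant the Wiberg bond order in the IAO basis, by charge the IAO charge, at B3LYP-D3(BJ)/def2-SVP. How far along the path does the saddle point lie? The transition state is early in all seven members.

I take the new bond at N1, the atom that bears the group. In rising order of the length of N1-C3 at the transition state: the ethyl member, 1.99 Å, and the isopropyl member, 1.99 Å, and the allyl member, 2.01 Å, and the cyanomethyl member, 2.01 Å, and the methoxymethyl member, 2.01 Å, about the same; the vinyl member, 2.05 Å, and the pentafluorophenyl member, 2.06 Å, about the same.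

Does this distance go along with the barrier?

Among the seven members, in every pair that differs in both, the lower barrier in electronic energy above the separated molecules at ωB97M-V/def2-TZVP//B3LYP-D3(BJ)/def2-SVP in the gas phase goes with the shorter N1-C3 distance at the transition state; in three further pairs the barrier differs though that distance does not.

Next comes the other new bond, at the carbon with the carbonyl group. The optimised structures have N6-C8 measuring 2.32 Å at the transition state of the ethyl member, N6-C8 measuring 2.32 Å at the transition state of the isopropyl member and N6-C8 measuring 2.33 Å at the transition state of the allyl member. Then I find N6-C8 measuring 2.31 Å at the transition state of the methoxymethyl member and N6-C8 measuring 2.29 Å at the transition state of the cyanomethyl member. The two unsaturated groups show N6-C8 measuring 2.27 Å at the transition state of the vinyl member and N6-C8 measuring 2.23 Å at the transition state of the pentafluorophenyl member.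

Does this second distance go along with the barrier?

Among the seven members, in six of the seven pairs that differ in both, the lower barrier in electronic energy above the separated molecules at ωB97M-V/def2-TZVP//B3LYP-D3(BJ)/def2-SVP in the gas phase goes with the longer N6-C8 distance at the transition state, in the other one with the shorter; in three further pairs the barrier differs though that distance does not.

One atom remains for me to read, N1 itself. The calculation places a charge of -0.17 e on N1 at the transition state of the ethyl member, a charge of -0.17 e on N1 at the transition state of the isopropyl member and a charge of -0.17 e on N1 at the transition state of the allyl member. With a heteroatom in the group I find a charge of -0.20 e on N1 at the transition state of the methoxymethyl member and a charge of -0.18 e on N1 at the transition state of the cyanomethyl member. On the unsaturated carbons there stand a charge of -0.14 e on N1 at the transition state of the vinyl member and a charge of -0.15 e on N1 at the transition state of the pentafluorophenyl member.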